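`O=[N+]([O-])c1cccc(-[c:4]2[o:6][c:7](=O)[s:9][n:2]2)c1`

On the ring, C4 carries an aryl group, a benzene ring with a nitro group meta to the point of attachment, and C7 carries a carbonyl oxygen outside the ring. The step as drawn is `O=[N+]([O-])c1cccc(-[c:4]2[o:6][c:7](=O)[s:9][n:2]2)c1>>O=[C:7]=[O:6].O=[N+]([O-])c1cccc([C:4]#[N+:2][S-:9])c1`. The step drawn here, read from left to right, is a loss of carbon dioxide from a 1,3,4-oxathiazol-2-one to a nitrile sulfide. The starting material, `O=[c:7]1[o:6][c:4](-c2cccc([N+](=O)[O-])c2)[n:2][s:9]1`, holds a five-membered ring with one oxygen, one sulfur, one nitrogen and two carbons. Its atoms run C4, O6, C7, S9, N2 and back to C4. Two bonds break: C4-O6 and S9-C7. The ring is open on the product side, which shows two separate molecules. One is carbon dioxide, `O=[C:7]=[O:6]`, built from C7, O6 and the carbonyl oxygen. C7-O6, a single bond in the ring, rises to a double bond. The other molecule is the nitrile sulfide `O=[N+]([O-])c1cccc([C:4]#[N+:2][S-:9])c1`, where the aryl group stands on C4 and the atoms C4, N2 and S9 form an open chain. C4-N2, drawn as a double bond in the ring, is a triple bond in this chain. N2 bears a formal positive charge and S9, at the end of the chain, a formal negative charge. Neither product has a bond between two atoms that were unbonded in the starting material. All energies are electronic energies in the gas phase; reaction energies are differences between the separate, relaxed molecules of the two sides; the geometries come from B3LYP-D3(BJ)/def2-SVP and stay the same at both levels. This step's reaction energy reads 15.2 kcal/mol at B3LYP-D3(BJ)/def2-SVP and 23.1 kcal/mol at ωB97M-V/def2-TZVP: a shift of +7.9 kcal/mol. In this class, with 261 steps counted, the same change of level shifts the reaction energy by +7.5 kcal/mol in the median, by +6.1 kcal/mol to +9.0 kcal/mol in eight of ten; this step, one of those counted, lies inside that span. As to a further step of the class, its reaction energy at B3LYP-D3(BJ)/def2-SVP plus 7.5 kcal/mol stands for the one at ωB97M-V/def2-TZVP, usually to within 1.5 kcal/mol (how far that span reaches from its median); what the margin covers is the shift's spread among the counted steps, not the error of either level. This step by the rule: 15.2 kcal/mol plus 7.5 kcal/mol comes to 22.7 kcal/mol; at ωB97M-V/def2-TZVP the calculation gives 23.1 kcal/mol; the difference, 0.4 kcal/mol, is inside the margin.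

How often such an estimate holds was counted on some computed cases of the class; for further cases it may hold less often.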